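`CCS[C@H]1C[C@@H:2]2[N:8]=[N:4][C@H:5]1[CH:6]=[N:9]2`

C5-N4 and N8-C2 are the two bonds to look for in `CCS[C@H]1C[C@@H:2]2[N:8]=[N:4][C@H:5]1[CH:6]=[N:9]2>>CCS[C@H]1C[CH:2]=[N:9][CH:6]=[CH:5]1.[N:4]#[N:8]`. As drawn, from left to right, this step is a retro-Diels-Alder loss of dinitrogen from the bridged adduct of an azine and an alkene or allene.

What do you start from? The reactant `CCS[C@H]1C[C@H:2]2[N:9]=[CH:6][C@@H:5]1[N:4]=[N:8]2` is a bicyclic molecule with C2 and C5 as its bridgeheads, and three bridges of two atoms each run between them: N4 and N8 joined by a double bond, then C6 and N9 joined by a double bond, then a saturated pair of carbons. What do you end with? Two molecules: `CCS[C@@H]1[CH:5]=[CH:6][N:9]=[CH:2]C1`, a six-membered ring with one nitrogen atom, and `[N:4]#[N:8]`, dinitrogen. Now follow the labels. C5-N4 breaks and N8-C2 breaks, and this frees the nitrogen bridge as a molecule of its own, in which N4-N8 rises to a triple bond. Which bonds are new on the product side? No pair of atoms that stood apart in the reactant becomes bonded here; what is new lies in the bond orders. C5-C6 rises to a double bond, C2-N9 rises to a double bond, and N9-C6 drops to a single bond. Where does the substituent stand? The ethylthio group is on the saturated carbon joined to C5, and the methylene group of that bridge is joined to C2.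

The class is one in which one molecule becomes two; both reaction energies are differences between the separate, relaxed molecules of the two sides, product side less reactant side; energies, geometries and harmonic frequencies alike come from B3LYP-D3(BJ)/def2-SVP, gas phase; 298.15 K, every species an ideal gas at 1 atm. In electronic energy the reaction energy is -33.1 kcal/mol, in free energy -47.4 kcal/mol: this step's correction comes to -14.3 kcal/mol. -11.8 kcal/mol is the entropy term by itself: splitting one molecule into two trades vibration for translation and rotation; the remaining -2.5 kcal/mol of the correction comes from zero-point energy and thermal enthalpy. Across all classes, over 8,144 computed steps in which one molecule becomes two (none larger than 24 non-hydrogen atoms), the corrections centre on a median of -15.1 kcal/mol, with four in five between -17.1 kcal/mol and -13.3 kcal/mol; for a step whose class is not counted, that gives: electronic reaction energy less 15.1 kcal/mol, margin 2.0 kcal/mol. The margin is too narrow for some kinds of splitting, though, which take off about 18 kcal/mol. Counting this class alone, 538 steps give a median correction of -15.3 kcal/mol, four in five between -15.8 kcal/mol and -14.9 kcal/mol; this step's own correction lies over that range. With the class known, take 15.3 kcal/mol off a further step's electronic reaction energy to get the one in free energy, with a margin of 0.5 kcal/mol, as far as that range reaches from the median; it is the correction's spread that the margin measures: how accurate the reaction energy is at this level is another matter. This step by the coarser rule: -48.2 kcal/mol, against -47.4 kcal/mol from the calculation, a gap of 0.8 kcal/mol, inside that rule's margin of 2.0 kcal/mol. The class's rule on this step: -33.1 kcal/mol less 15.3 kcal/mol gives -48.4 kcal/mol, 1.0 kcal/mol from the computed -47.4 kcal/mol, outside the class's margin of 0.5 kcal/mol; of the two the rule by the count of molecules lands nearer.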